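In the drawn reaction `C[CH:9]=[N+:1]=[N-:7].CC(=O)C1=CC(=O)[CH:8]=[CH:2]C1=O>>CC(=O)C1=CC(=O)[C@@H:8]2[N:7]=[N:1][C@@H:9](C)[C@@H:2]2C1=O`, a methyl group and a hydrogen sit on the diazo carbon C9 of diazoethane, while the quinone carries one hydrogen on each of C2 and C8, with a ring carbonyl group beside each of those two carbons. The step drawn here, read from left to right, is a 1,3-dipolar cycloaddition of a diazo compound to an alkene. In diazoethane, C9 is joined to the central nitrogen N1, which carries a formal positive charge, and N1 is joined to the terminal nitrogen N7, which carries a formal negative charge. The other molecule is a benzoquinone with an acetyl group: its six-membered ring holds two carbonyl groups and two carbon-carbon double bonds. C2 and C8 are the ends of the ring double bond that bears only hydrogens. The other ring double bond has the acetyl group on one carbon and a hydrogen on the other. A single ring carbonyl carbon separates C2 from the acetyl-bearing carbon, and the ring carbonyl beside C8 is attached to the hydrogen-bearing carbon of that other double bond. The labels pair the ends of the two molecules: C9-C2 forms and N7-C8 forms. C9-N1 drops to a single bond, and C2-C8 drops to a single bond. N1-N7 is drawn as a double bond on both sides of the arrow. The product has a new ring through C9, N1, N7, C8 and C2, fused to the quinone ring at C2-C8, and it carries no formal charges. C9 now bears its methyl group and hydrogen on a saturated carbon, C2 and C8 each keep one hydrogen, and all three are drawn as stereocentres. The geometries come from B3LYP-D3(BJ)/def2-SVP; the barriers, electronic energies in the gas phase, count from the complex of the two partners. Counted from the separated molecules this step's barrier at B3LYP-D3(BJ)/def2-SVP is 1.2 kcal/mol: the two first bind to a complex 11.6 kcal/mol below them, and it is from that complex that the climb to the saddle point starts; so the barriers here count from it. The depth of the complex is no sharp number here: in a double-zeta basis close partners borrow each other's basis functions, and that lowers both the complex and the transition state by a few kcal/mol against the separated molecules. This step's barrier is 12.8 kcal/mol at B3LYP-D3(BJ)/def2-SVP and 13.1 kcal/mol at B3LYP-D3(BJ)/def2-TZVP: it moves by +0.3 kcal/mol. The 674 steps of its class computed alike show +1.0 kcal/mol in the median for that change, eight of ten between +0.4 kcal/mol and +1.7 kcal/mol: this step lies under the lower end of that span. What to allow for on a next step of this class computed alike: 0.7 kcal/mol around the barrier at B3LYP-D3(BJ)/def2-SVP with the class's median added, as in eight of ten or more of these steps. For this step too the sum came within the allowance: 13.8 kcal/mol, 0.7 kcal/mol from its barrier at B3LYP-D3(BJ)/def2-TZVP; the allowance is the longer of the span's two sides, so a step beyond the span's nearer end can still lie within the allowance; taken as it is, the barrier at B3LYP-D3(BJ)/def2-SVP misses that at B3LYP-D3(BJ)/def2-TZVP by 0.3 kcal/mol; this step is one of the 674 steps counted.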